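`COC[c:7]1[n:4][n:8](C)[c:1](=O)[o:3]1`

C7-O3 and N8-C1 are the bonds at issue in `COC[c:7]1[n:4][n:8](C)[c:1](=O)[o:3]1>>COC[C:7]#[N+:4][N-:8]C.O=[C:1]=[O:3]`: both break, and no bond forms between atoms that stood apart. The reactant is a neutral five-membered ring of two carbons, two nitrogens and one oxygen, and a further oxygen stands outside the ring as a carbonyl oxygen. Inside the ring, O3 is joined to C7 and C1. C1 carries the carbonyl oxygen and is bonded to N8. N8 carries a methyl group and is bonded to N4, which bears no group of its own. N4 is joined to C7 by a double bond as drawn. C7 carries a methoxymethyl group, attached through its methylene carbon. The two breaks open the ring and release two molecules. In one, carbon dioxide, C1-O3 rises to a double bond, and C1 bears two double-bonded oxygens. In the other, C7 and N4 share a triple bond, N4 bears a positive formal charge and N8 a negative one.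

This reaction's class has a card (the numbers of one class's reactions, counted together), which rests on 34 reactions of our own computing; each is, as drawn, a loss of carbon dioxide from a 1,3,4-oxadiazol-2(3H)-one to a nitrile imine; they all start from a 3-methyl-1,3,4-oxadiazol-2-one with a group at position 5, a 3-ethyl-1,3,4-oxadiazol-2-one with a carbon group at position 5, a 5-methyl or 5-phenyl-1,3,4-oxadiazol-2-one with a group on nitrogen 3, or a 5-methyl-3-phenyl-1,3,4-oxadiazol-2-one with a group in the meta position. Electronic energies throughout, at ωB97M-V/def2-TZVP//B3LYP-D3(BJ)/def2-SVP in the gas phase; barriers are measured from the minimum at the reactant end of the path. The card's median barrier is 58.8 kcal/mol, and eight of ten of its barriers lie between 57.0 kcal/mol and 61.1 kcal/mol. As an estimate for a member left out, the median of the others has a mean absolute error of 1.6 kcal/mol; for 79% of the members it lies within two kcal/mol. For this reaction, left out of the count, the card says 58.8 kcal/mol. For this reaction the calculation gives a barrier of 58.6 kcal/mol. Among the card's barriers this one lies inside the span that holds eight of ten. By 0.2 kcal/mol the estimate is too high: a miss smaller than the card's mean error, 1.6 kcal/mol. At the saddle point, C7-O3: between 2.30 Å and 2.52 Å in eight of ten of the card's reactions, 2.47 Å by the card's estimate, 2.47 Å in the calculation; N8-C1: between 1.65 Å and 1.76 Å in eight of ten of the card's reactions, 1.67 Å by the card's estimate, 1.66 Å in the calculation.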